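When the diene `CO[C:5]([CH:8]=[CH2:6])=[CH2:7]` meets `C1CC1[C:2](C1CC1)=[S:1]`, which of the two possible orientations has the lower barrier, and how do the two transition states differ?

Both paths begin from the same pair of molecules and do the same kind of work. The diene is a chain of four carbons, running C7, C5, C8, C6, with double bonds C5-C7 and C6-C8 and a methoxy group on the inner carbon C5. The second molecule has a double bond between C2 and S1, and the other two bonds of C2 go to cyclopropyl rings. Whichever way the two molecules meet, the product is a six-membered ring that holds one sulfur atom and one carbon-carbon double bond, and that double bond carries the methoxy group. In both products C2-S1 drops to a single bond, C5-C7 drops to a single bond, C6-C8 drops to a single bond, and C8-C5 rises to a double bond. S1 ends as a ring atom with two single bonds, and C2 ends with four single bonds.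

The two ends of the diene are different. C7 is bonded to C5, which bears the methoxy group, while C6 is bonded to C8, which bears a hydrogen. That is the fork. In `CO[C:5]([CH:8]=[CH2:6])=[CH2:7].C1CC1[C:2](C1CC1)=[S:1]>>CO[C:5]1=[CH:8][CH2:6][C:2](C2CC2)(C2CC2)[S:1][CH2:7]1`, C6-C2 forms and C7-S1 forms, and the product `CO[C:5]1=[CH:8][CH2:6][C:2](C2CC2)(C2CC2)[S:1][CH2:7]1` has S1 bonded to C7: this is the sulfur near inner substituent path. In `CO[C:5]([CH:8]=[CH2:6])=[CH2:7].C1CC1[C:2](C1CC1)=[S:1]>>CO[C:5]1=[CH:8][CH2:6][S:1][C:2](C2CC2)(C2CC2)[CH2:7]1`, C7-C2 forms and C6-S1 forms, and the product `CO[C:5]1=[CH:8][CH2:6][S:1][C:2](C2CC2)(C2CC2)[CH2:7]1` has S1 bonded to C6: this is the sulfur far from inner substituent path.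

Two questions are open for each path. How far have the new bonds come at the transition state, and how high is the barrier?

For how far each bond has come, the bond orders are of Wiberg's kind, in the IAO basis, at B3LYP-D3(BJ)/def2-SVP. Start with the orientation that joins S1 to C7. Its saddle-point structure has 2.19 Å for C6-C2 and 2.44 Å for C7-S1 at the transition state of the sulfur near inner substituent path. How far has each new bond come? C6-C2 stands at 41% of its change in bond order, and C7-S1 stands at 40% of its change in bond order.

Now take the orientation that joins S1 to C6. The calculation finds 2.16 Å for C7-C2 and 2.58 Å for C6-S1 at the transition state of the sulfur far from inner substituent path. As for the progress of these two bonds, C7-C2 stands at 43% of its change in bond order, and C6-S1 stands at 31% of its change in bond order.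

How high are the two barriers? For the energies, unless something else is named, an energy here is an electronic energy at ωB97M-V/def2-TZVP on geometries from B3LYP-D3(BJ)/def2-SVP in the gas phase and a barrier is counted from the separated molecules. Set side by side in the calculation, from the sulfur far from inner substituent path to the sulfur near inner substituent path the barrier in electronic energy above the separated molecules at ωB97M-V/def2-TZVP//B3LYP-D3(BJ)/def2-SVP in the gas phase goes up by 3.0 kcal/mol, from 15.5 kcal/mol to 18.5 kcal/mol. On these two barriers, the sulfur far from inner substituent path is favoured over the sulfur near inner substituent path, of the paths computed.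

Where along its path does each transition state stand? The transition state of the sulfur near inner substituent path is central, while the transition state of the sulfur far from inner substituent path is early. Are the two new bonds of the orientation joining S1 to C7 at the same stage? C6-C2 and C7-S1 are about equally far along at the transition state of the sulfur near inner substituent path.

Do the two products differ in energy? The reaction energy in electronic energy between the separate, relaxed molecules of the two sides at ωB97M-V/def2-TZVP//B3LYP-D3(BJ)/def2-SVP in the gas phase on the sulfur far from inner substituent path, -31.9 kcal/mol, and that on the sulfur near inner substituent path, -31.0 kcal/mol, are about the same.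

One more reading of the two barriers remains: the barrier in electronic energy above the separated molecules at B3LYP-D3(BJ)/def2-SVP in the gas phase on the sulfur near inner substituent path, 11.8 kcal/mol, is higher than that on the sulfur far from inner substituent path, 8.7 kcal/mol.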